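`[Pd+:5]<-1<-2([c:4]3cc4[C@@H](C)CNCCc4cc3O)(<-[P:3](C)(C)CCC[P:2]2(C)C)<-[CH2:6]=[CH:1]1C#N`

Start at the metal. Around Pd5 you find the aryl carbon C4, the phosphorus atoms P2 and P3, and the alkene C1-C6 held side-on. C1 carries a nitrile group, and C6 is the bare methylene end of the alkene. The aryl ring bears a hydroxyl group on the carbon next to C4, and it shares an edge with a second ring, which holds a secondary amine and a carbon with a methyl group. Here is the step: `[Pd+:5]<-1<-2([c:4]3cc4[C@@H](C)CNCCc4cc3O)(<-[P:3](C)(C)CCC[P:2]2(C)C)<-[CH2:6]=[CH:1]1C#N>>[Pd+:5]1<-2(<-[P:2](C)(C)CCC[P:3]2(C)C)<-[c:4]2([CH2:6][C@H:1]1C#N)c(cc1c(c2)[C@@H](C)CNCC1)O`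

The step is the shift of an aryl carbon from cationic palladium to a bound alkene. What joins the two phosphorus atoms? At the start Pd5 bears bis(dimethylphosphino)propane. OrbMol v2 (a neural network potential) supplied the energies and coordinates. Which atoms move? In the drawing C4-C6 forms while Pd5-C6 breaks, Pd5-C4 loosens, C1-C6 drops from a double to a single bond and Pd5-C1 goes from a dative to a single bond. The finished drawing shows a ring through Pd5, C1, C6 and C4, with the nitrile group still on C1.

Now for what the drawing leaves open. What charge do you assign? The complex bears a single positive charge in all, and the counterion was left out. Where do the groups stand on the metal? At the start C4 stands across Pd5 from P2, at the end C1 from P3, and no rearranged form was examined. How does the alkene lie? At the start the alkene already lies in the plane of the other ligands, and the cost of turning it from an upright form is not counted. And what becomes of C4 after the shift? At the end C4 still fills a site on Pd5, and the drawing gives this looser hold as an arrow. The earlier and later steps of the cycle were left out.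

Now the shape. Take the new carbon-carbon bond first. At the outset C4-C6 is 2.55 Å, at the top 2.08 Å, at the finish 1.53 Å. What happens inside the alkene? C1-C6 reads 1.42 Å at the top, against 1.36 Å at the outset and 1.53 Å at the finish. And on the metal? At the outset Pd5-C4 is 2.06 Å, at the top 2.12 Å. Pd5-C6 moves from 2.35 Å through 2.34 Å at the top to 2.69 Å. Pd5-C1 is 2.16 Å at the top and 2.08 Å at the finish. At the outset the angle C4-Pd5-C1 is 104°, at the top 92°. What about the phosphorus atoms? At the outset Pd5-P2 is 2.39 Å, at the top 2.32 Å, at the finish 2.24 Å. At the outset Pd5-P3 is 2.28 Å, at the top 2.30 Å, at the finish 2.35 Å.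

Now the energies. OrbMol v2 approximates ωB97M-V/def2-TZVPD, and a small network trained at this level on similar steps corrected the electronic energies. Which scale do you read them on? The zero is the first minimum, with gas-phase electronic energy. The step begins with a climb of 2.3 kcal/mol to the saddle point. The path was followed from one starting conformer. How far down does the path go? The step ends 20.4 kcal/mol below its start. The finish then faces a barrier of 22.7 kcal/mol for the way back. One barrier of the step, forward or back, lies near the error of the method.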